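Start at the reactant end, with two separate molecules and every bond as drawn. One is `O=[C:10]=[NH:5]`, a carbon doubly bonded to an oxygen on one side and to N5 on the other. Its partner is `C#[C:4][CH:8]([OH:6])[NH:2]C`: the carbon C8 carries the alkyne through C4, a hydroxyl group made of O6 and H6, and the methylamino nitrogen N2. The products are the alkynyl amide `C#[C:4][C:10](=O)[NH2:5]` and the formamide `C[NH:2][CH:8]=[O:6]`.

Reading one side against the other gives the list of changes. C10-C4 forms, and N5-H6 forms. C8-C4 breaks, and O6-H6 breaks. C8-O6 rises to a double bond, and C10-N5 drops to a single bond. In plain terms, the alkynyl group moves from C8 to C10 while the hydroxyl hydrogen moves from O6 to N5. Six of the named atoms, C10, C4, C8, O6, H6 and N5, make a ring at the transition state, and N2 stands outside that ring.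

Several things are open. Does the carbon transfer go along with the hydrogen transfer, or does one of them run before the other? Where on the path does the transition state lie? How high is the climb?

Two conventions are needed for what comes next: the bond orders are of Wiberg's kind, in the IAO basis, and energies are given in electronic energy at B3LYP-D3(BJ)/def2-SVP in the gas phase, unless something else is named, and a barrier is counted from the complex of the two partners.

The place to look on the way up is the pair of contacts at the two ends of the ring, C4 toward C10 and H6 toward N5, together with the two old bonds they replace. The computed path shows that at 25% of the stretch of the path in which the bonds change the electronic energy at B3LYP-D3(BJ)/def2-SVP in the gas phase is 27.6 kcal/mol above the complex of the two partners, with C10-C4 at 2.09 Å (bond order 0.21), N5-H6 at 1.71 Å (0.14), C8-C4 at 1.58 Å (0.88), O6-H6 at 0.99 Å (0.73).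

Where is the top of the hill? In the calculation, the transition state lies at 50% of the stretch of the path in which the bonds change. The climb to it comes out as a barrier in electronic energy above the complex of the two partners at B3LYP-D3(BJ)/def2-SVP in the gas phase that comes to 34.8 kcal/mol. On the same geometries, the second method returns a barrier in electronic energy above the complex of the two partners at ωB97M-V/def2-TZVP//B3LYP-D3(BJ)/def2-SVP in the gas phase that comes to 42.6 kcal/mol.

Now the question of sequence between the carbon and the hydrogen. As for the new bonds, along the path C10-C4 changes before N5-H6. The hydrogen has two bonds of its own to keep an eye on, the old one to oxygen and the new one to nitrogen, and along the path O6-H6 and N5-H6 change together.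

What remains is the product end, where the thing to check is whether H6 has settled on N5 and how C4 now stands between C8 and C10. There, at 96% of the stretch of the path in which the bonds change the electronic energy at B3LYP-D3(BJ)/def2-SVP in the gas phase is 1.9 kcal/mol below the complex of the two partners, with C10-C4 at 1.50 Å (bond order 0.95), N5-H6 at 1.03 Å (0.78), C8-C4 at 2.19 Å (0.12), O6-H6 at 1.62 Å (0.11).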